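At the top of the path for `COC[C:7]#[N+:10][N-:9][C:1](C)=[C:6](C)[CH3:4]>>COC/[CH:7]=[N:10]/[N:9]=[C:1](/C)[C:6](C)=[CH2:4]`, how much of H4 still belongs to C4 and how much already to C7?

The step drawn here, read from left to right, is a [1,6] shift of hydrogen from a methyl group, cis to the dipole on the far carbon of the vinyl group, to the nitrile carbon of an N-vinyl nitrile imine, giving an azine. This shift is one of two rival steps of this nitrile imine, and this calculation does not show it to beat the other, ring closure to a 4H-pyrazole.

Reading the drawing, for later me: C7 is the nitrile carbon and carries the methoxymethyl group. N10 stands between C7 and N9, with the positive formal charge on N10 and the negative one on N9. N9 is joined to C1, and C1 carries a methyl group and the double bond to C6. C6 carries two methyl groups, and one of them, C4, bears H4. One bond forms, H4-C7, and one breaks, H4-C4. The drawing also moves the multiple bonds along the chain: C4-C6 rises to a double bond, C6-C1 drops to a single bond, C1-N9 rises to a double bond, and N10-C7 is drawn triple on the left and double on the right. Both formal charges are gone in the product.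

So, the open questions. How long are the two bonds to H4 at the transition state? The optimised structure has 1.39 Å for H4-C7 and 1.33 Å for H4-C4 at the transition state.

How much bonding does H4 have to each carbon there? For the numbers below, the bond orders are of Wiberg's kind, in the IAO basis and the charges are IAO charges, at B3LYP-D3(BJ)/def2-SVP. The saddle point has H4-C7 with a bond order of 0.41 at the transition state and H4-C4 with a bond order of 0.51.

How far has each of the two come? H4-C7 stands at 44% of its change in bond order, and H4-C4 stands at 47% of its change in bond order. H4-C4 and H4-C7 are about equally far along at the transition state, with a synchronicity of 0.97 at the transition state.

Where does that put the saddle point between the two ends? The two forming and breaking bonds have made 46% of their change in bond order on average at the transition state, and the transition state is central.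

What about the chain at that point? The calculation has C4-C6 with a bond order of 1.27 at the transition state, C6-C1 with a bond order of 1.45 and C1-N9 with a bond order of 1.30. At the nitrogen end stand N10-C7 with a bond order of 1.95 and N10-N9 with a bond order of 1.37.

Does H4 pick up charge on its way across? The computed values are H4 with a charge of 0.13 e at the reactant end of the path and H4 with a charge of 0.13 e at the transition state.

Is there an intermediate on the way? The path runs in one stage.

Now the energies: how high is the climb, and where does the step end? Unless the sentence names something else, read every energy as free energy (harmonic, 1 M) at M06-2X/def2-TZVP on geometries from B3LYP-D3(BJ)/def2-SVP in the gas phase and every barrier as measured from the minimum at the reactant end of the path. Getting to the saddle point costs a barrier of 22.6 kcal/mol above the minimum at the reactant end of the path, in free energy (harmonic, 1 M) at M06-2X/def2-TZVP//B3LYP-D3(BJ)/def2-SVP in the gas phase. The step ends with a reaction energy that comes to -23.3 kcal/mol between the minima at the two ends of the path, in free energy (harmonic, 1 M) at M06-2X/def2-TZVP//B3LYP-D3(BJ)/def2-SVP in the gas phase.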